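How high is the barrier for this ring-forming step, and how far does that figure shift from one surrounding to the next?

Start with what sits on the atoms that react. In `C/[N+:1]([CH2-:9])=[CH:4]/[C:6](C)=O`, N1 carries a methyl group and two further carbons: C9, a methylene end with a formal negative charge, and C4, joined to N1 by a double bond. N1 itself bears a formal positive charge. C4 has one hydrogen and the acetyl group, attached through its carbonyl carbon C6. The three atoms C4, N1 and C9 form a chain with a carbon at each end.

In `FC(F)(F)[CH:7]=[CH2:5]`, the double bond runs between C5 and C7. C7 carries the trifluoromethyl group and one hydrogen, while C5 is a methylene end with two hydrogens and no other group.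

Now set the two partners side by side and read the whole change as drawn: `C/[N+:1]([CH2-:9])=[CH:4]/[C:6](C)=O.FC(F)(F)[CH:7]=[CH2:5]>>C[N:1]1[CH2:9][C@H:7](C(F)(F)F)[CH2:5][C@H:4]1[C:6](C)=O`.

Two bonds form, and each joins one partner to the other. C4-C5 forms, so the carbon with the acetyl group joins the methylene end of the alkene. C9-C7 forms in the same step, so the methylene end C9 joins the carbon with the trifluoromethyl group. C5-C7 drops to a single bond. The double bond at N1 is a single bond in the product, and the formal charges on N1 and C9 are gone.

The product `C[C:6](=O)[C@@H:4]1[CH2:5][C@@H:7](C(F)(F)F)[CH2:9][N:1]1C` is a five-membered ring of N1, C9, C7, C5 and C4. N1 keeps its methyl group, C4 keeps the acetyl group and C7 keeps the trifluoromethyl group. C4 and C7 are stereocentres as drawn. C6 gains no new bond, and its oxygen and methyl group stay as they are.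

The transition state of this step has the endo shape, with the acetyl carbonyl group s-cis to the reacting N1-C4 double bond. That leaves the height of the climb to this saddle point.

Each number in a solvent rests on single points at the gas-phase geometries, in electronic energy at B3LYP-D3(BJ)/def2-SVP, and is set against the gas phase; the barrier is counted from the complex of the two partners; up to 0.5 kcal/mol counts as about the same.

The calculation finds a barrier of 5.4 kcal/mol in the gas phase.

In the conductor-like model acetonitrile raises the barrier by 0.5 kcal/mol and toluene raises it by 0.3 kcal/mol: both count as about the same as in the gas phase.

In SMD acetonitrile raises the barrier by 0.1 kcal/mol and toluene leaves it unchanged to the tenth of a kcal/mol: both count as about the same as in the gas phase.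

For each solvent the two continuum models, the conductor-like one and SMD, give barriers within 0.5 kcal/mol of each other.

The charges are IAO charges.

The labelled atoms are the ring atoms N1, C4, C5, C7 and C9 and the carbonyl carbon C6: C4-C5 and C9-C7 form, C5-C7 drops to a single bond, and C4-C6 and C9-N1 are drawn single on both sides.

The labelled atoms bear about as much charge, whatever its sign, at the transition state as at the reactant end of the path.

Of every 100 steps computed alike whose labelled atoms bear about as much charge, signs aside, at the transition state, acetonitrile in the conductor-like model lowers the barrier in 51, leaves it about the same in 33 and raises it in 16: this step is one of the 33 with about the same barrier; in SMD acetonitrile leaves this step's barrier about the same.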